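Look first at what sits on the atoms that have to meet, here in the reaction as drawn: `C/[C:5](=[N:4]\C1CC1)[N-:1][N+:9]#[C:3]c1ccc(Br)cc1>>C[c:5]1[n:4](C2CC2)[c:3](-c2ccc(Br)cc2)[n:9][n:1]1`. C3 carries the bromophenyl ring and is drawn triple-bonded to the positively charged N9. N4 carries the cyclopropyl group and is drawn double-bonded to C5, which bears the methyl group. C5 is joined to the negatively charged N1, and N1 to N9. The chain therefore runs C3, N9, N1, C5, N4, so a bond between its two ends closes a ring. The product is a neutral five-membered ring.

The step drawn here, read from left to right, is a ring closure of an N-imidoyl nitrile imine to a 4H-1,2,4-triazole.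

What has to happen? C3-N4 forms, and it is the one new bond as drawn. How high is the barrier on the way there, and which number do you quote for it? Fix the convention before any value: unless something else is named, an energy here is an electronic energy at ωB97M-V/def2-TZVP on geometries from B3LYP-D3(BJ)/def2-SVP in the gas phase and a barrier is counted from the reactant at its lowest located minimum.

Start from the bare electronic energy, where the calculation arrives at a barrier that comes to 4.3 kcal/mol in electronic energy above the reactant at its lowest located minimum at ωB97M-V/def2-TZVP//B3LYP-D3(BJ)/def2-SVP in the gas phase. With zero-point energy, you are looking at a barrier that comes to 4.0 kcal/mol in electronic energy with zero-point energy above the reactant at its lowest located minimum at ωB97M-V/def2-TZVP//B3LYP-D3(BJ)/def2-SVP in the gas phase. What about enthalpy? There you find a barrier that comes to 3.4 kcal/mol in enthalpy above the reactant at its lowest located minimum at ωB97M-V/def2-TZVP//B3LYP-D3(BJ)/def2-SVP in the gas phase. At the cheaper level, the barrier, counted from the reactant at its lowest located minimum, moves by 0.9 kcal/mol when enthalpy takes the place of electronic energy at B3LYP-D3(BJ)/def2-SVP in the gas phase: the two values count as about the same.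

Now turn to free energy, where harmonic vibrations leave you with a barrier that comes to 4.4 kcal/mol in free energy (harmonic, 1 atm) above the reactant at its lowest located minimum at ωB97M-V/def2-TZVP//B3LYP-D3(BJ)/def2-SVP in the gas phase. What are low modes after Grimme? Each vibration's entropy is placed between that of a harmonic oscillator and that of a free rotor, the softer the vibration the closer to the rotor, while zero-point energy and enthalpy stay harmonic. That treatment brings you to a barrier that comes to 4.3 kcal/mol in free energy (low modes after Grimme, 1 atm) above the reactant at its lowest located minimum at ωB97M-V/def2-TZVP//B3LYP-D3(BJ)/def2-SVP in the gas phase.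

The last switch is the standard state. Harmonic free energy there stands as a barrier that comes to 4.4 kcal/mol in free energy (harmonic, 1 M) above the reactant at its lowest located minimum at ωB97M-V/def2-TZVP//B3LYP-D3(BJ)/def2-SVP in the gas phase. The treatment after Grimme on that standard state gives a barrier that comes to 4.3 kcal/mol in free energy (low modes after Grimme, 1 M) above the reactant at its lowest located minimum at ωB97M-V/def2-TZVP//B3LYP-D3(BJ)/def2-SVP in the gas phase.

Where does the step lead? The step has a reaction energy of -56.9 kcal/mol in electronic energy between the minima at the two ends of the path at ωB97M-V/def2-TZVP//B3LYP-D3(BJ)/def2-SVP in the gas phase. It also has a reaction energy of -47.1 kcal/mol in electronic energy between the minima at the two ends of the path at B3LYP-D3(BJ)/def2-SVP in the gas phase.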